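In `C[N+:1]([C-:2](c1ccncc1)[CH:7]=[CH2:4])=[CH2:6]>>C[N:1]1[C:2](c2ccncc2)=[CH:7][CH2:4][CH2:6]1`, N1 carries a methyl group and stands between two carbons: C6, a methylene end joined to N1 by a double bond, and C2, which bears a vinyl group and a pyridine ring. The pyridine ring is attached through its carbon opposite the ring nitrogen. The vinyl group consists of C7, which carries one hydrogen, and C4, a terminal methylene carbon. The reactant has no net charge, yet it is drawn with two formal charges: plus on N1 and minus on C2. A chain of five atoms runs from C6 through N1, C2 and C7 to C4, and the reaction joins the two ends of this chain. The new bond C6-C4 forms, and no bond breaks outright. In the same step, N1-C6 drops to a single bond, C7-C4 drops to a single bond, and C2-C7 rises to a double bond. The product is an uncharged cyclic enamine with a new five-membered ring. In it, N1 bears three single bonds and no charge, C2 bears a double bond and no charge, and C4 and C6 are linked methylene carbons.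

For this reaction's class there is a card (a summary in numbers, counted over reactions of one class), made from 39 reactions that we computed ourselves; as drawn, each is a 1,5-electrocyclisation of a C-vinyl azomethine ylide; these reactions all start from an N-methyl azomethine ylide with a CH2 end and with a vinyl group and a second group on its other carbon. At ωB97M-V/def2-TZVP//B3LYP-D3(BJ)/def2-SVP in the gas phase, all energies are electronic; a barrier counts from the minimum at the reactant end of the path. The barriers on the card centre on a median of 7.2 kcal/mol and, for eight of ten, stay between 6.1 kcal/mol and 8.2 kcal/mol. The card checks itself: one member is left out and estimated by the median of the rest, and so each in turn; the mean miss is 0.7 kcal/mol, and 97% of the members are met within two kcal/mol. Estimated from the other members alone, this reaction's barrier is 7.2 kcal/mol. 7.3 kcal/mol is the barrier from this reaction's own calculation. This barrier lies inside the span in which eight of ten of the card's barriers lie. 0.1 kcal/mol too low: so the estimate came out, a miss smaller than the card's mean error of 0.7 kcal/mol. At the saddle point, C6-C4 spans 2.44 Å to 2.48 Å over the card's middle eight tenths, is estimated at 2.45 Å and calculated at 2.44 Å.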